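Bonds to make and break in `C=C=[CH:4][CH:3](N)[C-:8]=[NH2+:1]>>C=C=[CH:4]/[C:8]([NH2:1])=[CH:3]/N`: C8-C4 forms, C3-C4 breaks. What changes in this step is this: a carbon-carbon bond forms, a carbon-carbon bond breaks, a carbon-carbon single bond becomes a double bond and a carbon-nitrogen double bond becomes a single bond; the class of this step holds steps that start from one molecule, taken from a public data set and computed anew, that share one pattern of such changes with it. The class takes in which changing bonds share an atom and leaves out all else in a structure; in size the members go up to 10 non-hydrogen atoms. Reactant: an open chain of five carbons, with N1 on one end and a second nitrogen as an amino group. A three-carbon allene unit, made of a terminal methylene, a central carbon and C4, hangs on C3 through C4. C3 is a saturated carbon bearing that allene unit, an amino group, one hydrogen and C8. C8 has no hydrogen: it bears C3, a double bond to N1 and a formal negative charge. N1 carries two hydrogens and a formal positive charge, and the reactant is neutral overall, drawn with separated charges. The allene unit is the migrating group: C4 changes partner from C3 to the neighbouring C8. In the same step, C8-N1 drops to a single bond and C8-C3 rises to a double bond. At the saddle point C3, C4 and C8 form a three-membered ring, with N1 outside it. New in the neutral product is the double bond between C8 and C3, with C4 and the amino group of C3 drawn trans across it. C8 now bears C4 and N1 as an amino group; C3 bears its amino group and a hydrogen. On geometries from B3LYP-D3(BJ)/def2-SVP throughout: electronic energies in the gas phase, with barriers from the minimum at the reactant end of the path. +3.3 kcal/mol: by so much this step's barrier moves from M06-2X/def2-TZVP, 25.9 kcal/mol, to ωB97M-V/def2-TZVP, 29.2 kcal/mol. In its class, 137 steps computed alike, the same change comes to +2.1 kcal/mol in the median and to between +1.2 kcal/mol and +2.8 kcal/mol in eight of ten: this step lies over the upper end of that span. For a next step computed alike expect the barrier at ωB97M-V/def2-TZVP within 0.9 kcal/mol of its barrier at M06-2X/def2-TZVP plus the class's median: the sum lay that near in eight of ten or more of the steps counted. Left as it stands, this step's 25.9 kcal/mol at M06-2X/def2-TZVP lies 3.3 kcal/mol from its barrier at ωB97M-V/def2-TZVP; once the median is added the distance is 1.2 kcal/mol (the sum: 28.0 kcal/mol): outside the allowance. This step belongs to the 137 steps counted.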